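Student: For `C[N+:9](C)([O-:8])[CH2:6][C:5]#[C:3]c1cccc(Cl)c1>>C[N:9](C)[O:8][C:3](c1cccc(Cl)c1)=[C:5]=[CH2:6]`, how much does the barrier depend on the level of theory?

Tutor: Begin with the bonds. C3-O8 forms and C6-N9 breaks. Now read the left side of the drawing. N9 carries a formal plus charge and has four neighbours: two methyl groups, O8 with its formal minus charge, and the methylene carbon C6. From C6 the chain runs through C5 to the alkyne carbon C3, which bears the chlorine-substituted aryl ring. On the right side, O8 stays attached to N9, both atoms are neutral, and O8 is now bonded to C3. C3-C5 drops to a double bond, and C5-C6 rises to a double bond, which leaves C6 as the methylene end of an allene.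

The step drawn here, read from left to right, is a [2,3] shift of propargylamine N-oxides to O-allenyl hydroxylamines.

Two questions are open. How high is the saddle point between these two structures, and what happens to that number at other levels? Here the level is B3LYP-D3(BJ)/def2-SVP in the gas phase, energies are told in electronic energy and a barrier is measured from the reactant at its lowest located minimum, save where something else is named. The saddle point and the minima on both sides were optimised at that level, and every other level here is a single point on those geometries.

Take the shifts before the barriers, going through the levels by their names: one basis set after another, then the other functional. With the basis set kept, going from B3LYP-D3(BJ)/def2-SVP to B3LYP/def2-SVP//B3LYP-D3(BJ)/def2-SVP, in electronic energy in the gas phase, raises the barrier, counted from the reactant at its lowest located minimum, by 1.3 kcal/mol. With the other basis set, going from B3LYP-D3(BJ)/def2-SVP to B3LYP/6-31G(d)//B3LYP-D3(BJ)/def2-SVP, in electronic energy in the gas phase, raises the barrier, counted from the reactant at its lowest located minimum, by 2.3 kcal/mol (this shift includes the effect of dropping the dispersion correction). For the other functional, going from B3LYP-D3(BJ)/def2-SVP to PBE0-D3(BJ)/def2-SVP//B3LYP-D3(BJ)/def2-SVP, in electronic energy in the gas phase, raises the barrier, counted from the reactant at its lowest located minimum, by 2.5 kcal/mol.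

What are the barriers themselves? The step has a 12.2 kcal/mol barrier above the reactant at its lowest located minimum, in electronic energy at B3LYP-D3(BJ)/def2-SVP in the gas phase. Next in the same order comes a 13.5 kcal/mol barrier above the reactant at its lowest located minimum, in electronic energy at B3LYP/def2-SVP//B3LYP-D3(BJ)/def2-SVP in the gas phase. After it stands a 14.5 kcal/mol barrier above the reactant at its lowest located minimum, in electronic energy at B3LYP/6-31G(d)//B3LYP-D3(BJ)/def2-SVP in the gas phase. The series closes with a 14.7 kcal/mol barrier above the reactant at its lowest located minimum, in electronic energy at PBE0-D3(BJ)/def2-SVP//B3LYP-D3(BJ)/def2-SVP in the gas phase.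

Student: And the other end of the path, where does the product stand?

Tutor: Keep the same order of levels. The step has a -19.8 kcal/mol reaction energy between the reactant and the product, each at its lowest located minimum, in electronic energy at B3LYP-D3(BJ)/def2-SVP in the gas phase. Next comes a -20.3 kcal/mol reaction energy between the reactant and the product, each at its lowest located minimum, in electronic energy at B3LYP/def2-SVP//B3LYP-D3(BJ)/def2-SVP in the gas phase. After it stands a -18.6 kcal/mol reaction energy between the reactant and the product, each at its lowest located minimum, in electronic energy at B3LYP/6-31G(d)//B3LYP-D3(BJ)/def2-SVP in the gas phase. The series closes with a -19.3 kcal/mol reaction energy between the reactant and the product, each at its lowest located minimum, in electronic energy at PBE0-D3(BJ)/def2-SVP//B3LYP-D3(BJ)/def2-SVP in the gas phase. Outside that comparison, ωB97M-V/def2-TZVP, which benchmarks usually find more accurate, gives this step a barrier of 21.7 kcal/mol on the same geometries. For steps of this kind ωB97M-V/def2-TZVP puts the reaction energy about 6 kcal/mol higher than PBE0-D3(BJ)/def2-SVP does, which would make it about -13 kcal/mol for this step.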